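What has to be known about the step `c1([C@]([O-:5])(OCC(F)(F)F)[NH2+:9]CCC)c2c(c(n(n1)-c1ccc(F)cc1)=O)c(N)sc2.[c:8]1(=[O:7])cccc[nH:1]1>>c1(n(nc(c2c1c(sc2)N)[C@]([NH:9]CCC)([OH:5])OCC(F)(F)F)-c1ccc(cc1)F)=O.[c:8]1([OH:7])[n:1]cccc1`? The forecaster thought that an ammonium at N9 beside an alkoxide at O5 on one carbon would be very unstable. It reasoned that neutralising this adduct should release a large amount of energy, even after paying for what it took, probably wrongly, to be the less favourable tautomer of the pyridone (in the gas phase the hydroxy form is about as stable or slightly more so). The forecaster judged that the alkoxide would remain a very strong base despite the trifluoroethoxy group and the heteroaryl ring. It also expected the ammonium proton to be quite acidic. The forecaster concluded that the transition state should be very early and strongly downhill. It reasoned that zero-point and thermal corrections might make the free-energy barrier smaller still.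

What should the moving protons look like at that saddle point? The forecaster reasoned that the alkoxide would be the strongest driving partner, so H1 should be the proton that had moved further. It expected H1 near the middle and slightly toward O5. The forecaster argued that an oxygen-hydrogen bond should be intrinsically shorter.

The drawing shows a proton relay by way of 2-pyridone which converts a zwitterionic tetrahedral adduct into the neutral form.

Before any energy can be weighed, what stands behind it? A neural network potential named OrbMol v2 gave energies and coordinates. The measure is gas-phase free energy (1 atm, 298 K, low modes treated after Grimme), from the reactant-side minimum, where nothing else is named; in that minimum the molecules form a single complex.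

How much energy separates the two sides of the step? The computation shows a -1.5 kcal/mol reaction energy, between the path's two minima, where the products stay together as one complex. At this level, and between those minima, the step is less downhill than the forecaster expected. And how high is the saddle point? This step presents a 3.5 kcal/mol barrier. The blind forecast of 3.0 kcal/mol for the barrier came out 0.5 kcal/mol too low. The path was traced from one starting conformer.

Now the geometry, one proton at a time. Where does H9 sit? The reactant has N9-H9 measuring 1.05 Å at the start of the path, and the optimised saddle point has N9-H9 of length 1.13 Å at the saddle. On the side of its new partner, the product shows H9-O7 at 0.99 Å in the path's last minimum, and the saddle point shows an H9-O7 distance of 1.44 Å in the transition structure.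

Lengths alone leave open what the bonds are worth. GFN2-xTB yielded the bond orders, of Wiberg's kind. Around H9 the transition state has a bond order of 0.65 for N9-H9 at the saddle point and a bond order of 0.23 for H9-O7. Within the pyridone it has a bond order of 1.38 for O7-C8. Around H1 the computed structure has a bond order of 0.36 for N1-H1 and a bond order of 0.51 for O5-H1.

That leaves the lengths around H1. What does its bond to the pyridone nitrogen look like? The reactant has an N1-H1 separation of 1.04 Å at the start of the path, and the transition state has N1-H1 of length 1.36 Å in the transition state. The guess of 1.30 Å for N1-H1 turned out 0.06 Å too short.

And on the oxygen side? The product has O5-H1 at 1.00 Å at the product end of the path, and the transition state has O5-H1 at 1.15 Å at the transition state. The forecast of 1.20 Å for O5-H1 was 0.05 Å too long. The potential imitates ωB97M-V with def2-TZVPD. To match DFT on similar steps, the energy of the saddle point was lowered by three tenths of a kcal/mol.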